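Student: What changes in this step, and how high is its barrier?

Tutor: Take the bonds one at a time in `C(N(C[CH:4]=[CH2:3])c1[c:6]c(O)c(c(c1O)CC[C@H]1C(c2c(cc(c(c2C1)Cl)O)O)=O)OC)=O>>Oc1c(c2c(C([C@H](CCc3c(c4N(C=O)C[CH:4][CH2:3][c:6]4c(c3OC)O)O)C2)=O)c(c1)O)Cl`. C3-C6 forms. C3-C4 becomes a single bond.

In kind, the step is a closure of a six-membered ring by an aryl radical onto an allyl group.

Now look at what sits around those atoms. C6 is a ring carbon with an open valence and no hydrogen. One neighbour of C6 bears a hydroxyl group. The other neighbour bears the nitrogen, and that nitrogen carries a formyl group and the allyl group. Within the allyl group, the nitrogen is joined to a methylene carbon, that carbon to C4, and C4 to the terminal methylene carbon, C3. A second hydroxyl group, a methoxy group and the chain that carries the chlorinated bicyclic ketone stand on the other ring carbons. In the product, C3 is joined to C6 and C4 bears the open valence.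

So, at the transition state, how far apart are C3 and C6, and how has C3-C4 changed? The computed structure has C3-C6 at 2.34 Å in the transition state and C3-C4 at 1.34 Å in the transition structure. For comparison, the calculation also holds C3-C4 at 1.32 Å at the path's reactant end. The computed bonds of the new ring are C3-C4 at 1.49 Å at the end of the path and C3-C6 at 1.51 Å at the path's product end.

What is the barrier, and where does the energy of the product stand?

A neural network potential named OrbMol v2 supplied the energies and structures.

Here counting starts at the path's first minimum, with gas-phase electronic energy. The computation gives a barrier of 4.5 kcal/mol. Closing the ring comes with a reaction energy of -39.4 kcal/mol from start to end of the path. The path began from one starting conformer. The potential stands in for ωB97M-V in def2-TZVPD.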